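In `C[C@H]1CC/[C:6](=[O+:3]/[O-:8])N1` the reacting carbon C6 belongs to a five-membered ring. Its ring neighbours are a nitrogen that bears a hydrogen and a methylene group. Outside the ring, C6 is drawn with a double bond to O3, which carries a formal positive charge. O3 is bonded in turn to the terminal O8, which carries the formal negative charge. The methyl group sits on the ring carbon on the other side of the nitrogen, away from C6.

What has to happen to reach `CC1CC[C:6]2(N1)[O:8][O:3]2`? The bond C6-O8 forms, while C6-O3 drops to a single bond and the link between the two oxygens stays. C6 becomes a spiro centre shared by the old ring and a new one made of C6, O3 and O8. Both formal charges are gone in the product. At the saddle point the reacting atoms form a ring of three atoms.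

How high is the climb, and how does the number depend on the level that is asked? A convention comes before any number: energies are given in electronic energy at B3LYP-D3(BJ)/def2-SVP in the gas phase, unless something else is named, and a barrier is counted from the minimum at the reactant end of the path.

What do the three levels give for the barrier? The calculation finds that on the geometries optimised at B3LYP-D3(BJ)/def2-SVP, the saddle point's and those of the minima on both sides, the barrier in electronic energy above the minimum at the reactant end of the path in the gas phase comes to 19.7 kcal/mol at B3LYP-D3(BJ)/def2-SVP, 19.8 kcal/mol at B3LYP/def2-SVP and 19.1 kcal/mol at ωB97M-V/def2-TZVP.

What does the dispersion term contribute to this barrier? The two B3LYP entries answer that: at B3LYP-D3(BJ)/def2-SVP, in electronic energy, the D3(BJ) dispersion term moves the barrier, counted from the minimum at the reactant end of the path, by 0.1 kcal/mol, which counts as about the same.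

What does the step to the other level do? According to the calculation, in electronic energy in the gas phase, the change from B3LYP-D3(BJ)/def2-SVP to ωB97M-V/def2-TZVP//B3LYP-D3(BJ)/def2-SVP moves the barrier, counted from the minimum at the reactant end of the path, by 0.6 kcal/mol, which counts as about the same.

Where does the product minimum lie against the reactant minimum? At the geometry's own level the calculation gives a reaction energy in electronic energy between the minima at the two ends of the path at B3LYP-D3(BJ)/def2-SVP in the gas phase that comes to -7.1 kcal/mol. With the dispersion term left out it gives a reaction energy in electronic energy between the minima at the two ends of the path at B3LYP/def2-SVP//B3LYP-D3(BJ)/def2-SVP in the gas phase that comes to -7.2 kcal/mol. The third level gives a reaction energy in electronic energy between the minima at the two ends of the path at ωB97M-V/def2-TZVP//B3LYP-D3(BJ)/def2-SVP in the gas phase that comes to -7.8 kcal/mol.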